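Here is the step, `Clc1ccccc1[C@@H:2]1[CH:3]=[CH:9][O:7]1>>Clc1ccccc1/[CH:2]=[CH:3]/[CH:9]=[O:7]`: which bonds have to be made and broken among O7, C2, C3 and C9? As drawn, from left to right, this step is a four-electron ring opening of a 2H-oxete. The one bond you have to break is O7-C2. Does a new bond join two atoms that stood apart? None does. What you redraw instead are the bonds along the chain: O7-C9 rises to a double bond, C3-C2 rises to a double bond, and C9-C3 drops to a single bond.

What is the reactant? It is a four-membered ring of one oxygen and three carbons. O7 is bonded to C2 and C9, and C3 links C2 to C9, with the ring's double bond lying between C3 and C9. C2 is a drawn stereocentre and carries one hydrogen and a chlorophenyl group, whose chlorine stands ortho to the ring carbon attached to C2. C3 and C9 carry one hydrogen each.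

And the product? It is an open-chain aldehyde: C9 is the aldehyde carbon, O7 is its oxygen, and the alkene between C2 and C3 is drawn E. The stereocentre at C2 is gone on this side.

Reaction energies are differences between the reactant and the product, each at its lowest located minimum; all energies are electronic energies in the gas phase; the geometries come from B3LYP-D3(BJ)/def2-SVP and stay the same at both levels. This step's reaction energy is -32.4 kcal/mol at B3LYP-D3(BJ)/def2-SVP and -26.9 kcal/mol at ωB97M-V/def2-TZVP: the reaction energy shifts by +5.5 kcal/mol. For this class (319 counted steps), the shift has a median of +4.3 kcal/mol, eight of ten from +2.6 kcal/mol to +5.8 kcal/mol; this step, one of those counted, lies inside that span. For a further step of this class, add 4.3 kcal/mol to the value at B3LYP-D3(BJ)/def2-SVP, and the result estimates its reaction energy at ωB97M-V/def2-TZVP, give or take 1.7 kcal/mol, as far as that span reaches from the median; what the margin covers is the shift's spread among the counted steps, not the error of either level. This step by the rule: -32.4 kcal/mol plus 4.3 kcal/mol comes to -28.1 kcal/mol; the calculation at ωB97M-V/def2-TZVP has -26.9 kcal/mol, 1.2 kcal/mol away, inside the margin.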